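`COc1ccccc1[N@H+:8](C)[BH3-:1].[CH2:9]=[O:5]`

Notes on one change at N8. As drawn: `COc1ccccc1[N@H+:8](C)[BH3-:1].[CH2:9]=[O:5]>>COc1ccccc1[N:8](C)[BH2:1].[CH3:9][OH:5]`. The two starting molecules are `[BH3-:1][N@@H+:8](C)c1ccccc1OC` and `[BH3-:1][N@@H+:8](C)C(C)C`, and each meets `[CH2:9]=[O:5]`. N8 carries H8, B1, a methyl group and the group that varies, and B1 carries H1. The varied group therefore sits right on a reacting atom: an aryl ring with a methoxy group ortho to N8 in the 2-methoxyphenyl member, a branched alkyl group in the isopropyl member. H1 moves from B1 to C9 and H8 moves from N8 to O5, so H1-C9 and H8-O5 form while B1-H1 and H8-N8 break.

The forecaster reasoned that the hydride transfer would carry the main electronic demand. A nitrogen with two alkyl groups should load electron density onto boron and should make B1-H1 readier to leave as hydride. An aryl nitrogen would share its lone pair with the ring, and the forecaster thought that this would leave a poorer hydride donor. It thought the aryl group would make H8 more acidic, but it reasoned that the proton transfer would gain less from that. The forecaster expected the methoxy oxygen to tie up H8 in the reactant as a further penalty. The forecaster concluded that the isopropyl member would have the lower barrier, and it guessed a size for the gap.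

The setting, unless another is named: electronic energy, ωB97M-V/def2-TZVP//B3LYP-D3(BJ)/def2-SVP, the gas phase, with a barrier measured from the separated molecules. On direction, the blind forecast that the isopropyl member would have the lower barrier holds: the barrier in electronic energy above the separated molecules at ωB97M-V/def2-TZVP//B3LYP-D3(BJ)/def2-SVP in the gas phase for the isopropyl member, 3.0 kcal/mol, is lower than that for the 2-methoxyphenyl member, 4.2 kcal/mol. The blind forecast of 2.5 kcal/mol for the gap by which the isopropyl member would lie below the other, both barriers taken in electronic energy above the separated molecules at ωB97M-V/def2-TZVP//B3LYP-D3(BJ)/def2-SVP in the gas phase, came out 1.3 kcal/mol too large, which counts as a hit. With the group on N8 swapped, the barrier in electronic energy above the separated molecules at ωB97M-V/def2-TZVP//B3LYP-D3(BJ)/def2-SVP in the gas phase of the isopropyl member lies 1.2 kcal/mol below that of the 2-methoxyphenyl member.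

Now the transition states. Bond orders are Wiberg bond orders in the IAO basis and charges are IAO charges, at B3LYP-D3(BJ)/def2-SVP. The group sits on N8. The bonds to ask about next are H8-N8 and H8-O5, the two that share the proton. H8-O5 and H8-N8 are about equally far along at the transition state of the 2-methoxyphenyl member, and H8-O5 and H8-N8 are about equally far along at the transition state of the isopropyl member. The pair on H1 comes next. B1-H1 and H1-C9 are about equally far along at the transition state of the 2-methoxyphenyl member, and at the transition state of the isopropyl member, B1-H1 and H1-C9 are about equally far along. Setting the pair on H1 against the pair on H8, B1-H1 is further along than H8-N8 at the transition state of the 2-methoxyphenyl member, and at the transition state of the isopropyl member, B1-H1 is further along than H8-N8. For the two forming bonds, at the transition state of the 2-methoxyphenyl member, H8-O5 is less advanced than H1-C9, and at the transition state of the isopropyl member, H1-C9 is further along than H8-O5. Along the path, the transition state is early in both members. Side by side, the two members are about the same in the share of its change in bond order that H8-O5 has made, the share of its change in bond order that H1-C9 has made, the share of its change in bond order that H8-N8 has made, the share of its change in bond order that B1-H1 has made, the charge on H8, the charge on N8, the charge on B1, the charge on H1, the charge on C9 and the charge on O5, all at the transition state.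

And where does the step end? The reaction energy in electronic energy between the separate, relaxed molecules of the two sides at ωB97M-V/def2-TZVP//B3LYP-D3(BJ)/def2-SVP in the gas phase for the 2-methoxyphenyl member, -25.0 kcal/mol, and that for the isopropyl member, -24.9 kcal/mol, are about the same. And the barriers from the geometry calculation alone? The barrier in electronic energy above the separated molecules at B3LYP-D3(BJ)/def2-SVP in the gas phase for the 2-methoxyphenyl member, -3.4 kcal/mol, and that for the isopropyl member, -3.8 kcal/mol, are about the same.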